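Seeing `FC(F)(F)[C:4]#[CH:2].C[B:6](C)[Cl:9]>>C[B:6](C)/[CH:2]=[C:4](/C(F)(F)F)[Cl:9]`, the forecaster reasoned that the trifluoromethyl group would make the alkyne a poorer nucleophile toward boron. As drawn, from left to right, this step is a haloboration of an alkyne, boron and the halogen adding to one side over four centres. Partner A is `[CH:2]#[C:4]C(F)(F)F`, which bears C2 and C4, and partner B is `C[B:6](C)[Cl:9]`, which bears B6 and Cl9. As drawn, C2 is the terminal carbon of the alkyne and C4 carries the trifluoromethyl group, while two methyl groups stay on B6 from start to finish. C2-B6 and C4-Cl9 are new bonds, and B6-Cl9 breaks.

The forecaster argued that the passage through four centres must bend a nearly linear alkyne and stretch a strong boron-chlorine bond at once. It reasoned that these demands would give a real barrier above the complex of the two partners. The forecaster expected a forming C2-B6 bond that would still be long at the saddle point. The forecaster expected B6-Cl9 to be stretched beyond its normal length there. The forecaster concluded that partial bond breaking and a largely intact alkyne would make the transition state central.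

What has to be known first is the geometry of the saddle point, and the natural place to begin is the bond that must break. For that bond the calculation has B6-Cl9 at 1.79 Å at the reactant end of the path, then B6-Cl9 at 1.98 Å at the transition state. The forecast of 2.10 Å for B6-Cl9 came out 0.12 Å too long, which counts as a hit.

What of the contact between boron and the terminal carbon? The optimised structure has C2-B6 at 1.79 Å. For this contact, the forecast of 2.00 Å for C2-B6 came out 0.21 Å too long.

And where is the chlorine relative to its new partner? The computed path has C4-Cl9 at 2.46 Å, then C4-Cl9 at 1.75 Å at the product end of the path.

Lengths of different bonds cannot be compared directly, so a common measure is needed before anyone can say how far each has travelled. Charges are IAO charges and bond orders are Wiberg bond orders in the IAO basis, at B3LYP-D3(BJ)/def2-SVP. On this measure, C2-B6 stands at 52% of its change in bond order at the transition state. For the bond that breaks, B6-Cl9 stands at 37% of its change in bond order. On the carbon side of the chlorine, C4-Cl9 stands at 20% of its change in bond order. The three forming and breaking bonds have made 36% of their change in bond order on average.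

Where, then, does the saddle point lie along the path? The blind forecast that the transition state would be central does not hold: this is an early transition state.

Is the passage a single event, and how do the bonds stand against each other? The path runs in one stage, and along the path B6-Cl9 and C4-Cl9 change together. At the saddle point itself, at the transition state, C4-Cl9 is less advanced than C2-B6, and at the transition state, B6-Cl9 is less advanced than C2-B6.

Does charge pass between the partners on the way up? In the calculation, partner A has given up 0.20 e of charge at the transition state, and partner B has taken up 0.20 e of charge at the transition state. The chlorine can be checked at two points, with Cl9 with a charge of -0.11 e at the reactant end of the path and Cl9 with a charge of -0.21 e at the transition state. Which pairing of frontier orbitals offers the closer match? The gap from the HOMO of partner B to the LUMO of partner A at B3LYP-D3(BJ)/def2-SVP, 7.5 eV, is smaller than the gap from the HOMO of partner A to the LUMO of partner B at B3LYP-D3(BJ)/def2-SVP, 8.2 eV.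

Only now can the cost be asked about, and for that the terms of the count must be clear. Energies are given in electronic energy at ωB97X-D/def2-SVP//B3LYP-D3(BJ)/def2-SVP in the gas phase, unless something else is named, and a barrier is counted from the complex of the two partners. Across the whole step the calculation has a -16.6 kcal/mol reaction energy in electronic energy between the minima at the two ends of the path at ωB97X-D/def2-SVP//B3LYP-D3(BJ)/def2-SVP in the gas phase.

What does each partner pay to take its shape at the saddle point? The electronic distortion energy of partner A at B3LYP-D3(BJ)/def2-SVP in the gas phase, 12.3 kcal/mol, is smaller than that of partner B, 20.6 kcal/mol. What comes back from their contact, and what remains? The 12.3 kcal/mol of electronic energy to distort partner A, the 20.6 kcal/mol of electronic energy to distort partner B and the electronic interaction energy of -13.9 kcal/mol between them add up to the barrier of 19.0 kcal/mol in electronic energy above the separated molecules at B3LYP-D3(BJ)/def2-SVP in the gas phase.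

Does a surrounding continuum move that figure? Going from the gas phase to the SMD (solvation model based on density) continuum model of acetonitrile at B3LYP-D3(BJ)/def2-SVP, in electronic energy, moves the barrier, counted from the separated molecules, by 0.6 kcal/mol, which counts as about the same.

One question is left: how high the step stands when counted from the complex. The calculation answers with a 25.0 kcal/mol barrier in electronic energy above the complex of the two partners at ωB97X-D/def2-SVP//B3LYP-D3(BJ)/def2-SVP in the gas phase. The blind forecast of 21.0 kcal/mol for the barrier in electronic energy above the complex of the two partners at ωB97X-D/def2-SVP//B3LYP-D3(BJ)/def2-SVP in the gas phase came out 4.0 kcal/mol too low.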